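Start with the reaction as drawn, `N#C[C:8]#[N+:5][O-:3].O=C1C=CC(=O)[CH:1]=[C:2]1Cl>>N#C[C:8]1=[N:5][O:3][C@@H:1]2C(=O)C=CC(=O)[C@:2]12Cl`, and look at what sits on the reacting atoms. On the left stands a nitrile oxide: C8 is triple-bonded to N5, N5 carries a formal plus charge, and O3 carries a formal minus charge. What is the one substituent on C8? A cyano group. The other partner is a quinone, a ring of six carbons with two carbonyl groups. Which of its ring atoms react? C1 and C2, the two ends of one ring double bond. C2 carries the chlorine, C1 carries a hydrogen, and each of them is joined to a carbonyl carbon. The second ring double bond, at the far side between the two unlabelled carbons, stands unchanged on the right of the arrow.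

Now read the product. Which atom has gone to which? C8 is bonded to C2, the carbon with the chlorine, and O3 is bonded to C1, the carbon with the hydrogen. Two bonds form in this one step, C8-C2 and O3-C1. C2 now holds four bonds: to C1, to C8, to the chlorine and to a carbonyl carbon. C8 keeps its cyano group and is double-bonded to N5. The formal charges on N5 and O3 are gone from the drawing. The product is two rings sharing C1-C2: the old carbon ring and a new ring running through C8, N5, O3, C1 and C2. At the saddle point the reacting atoms form a ring of five atoms.

How high is the barrier to reaching that saddle point?

No structure was relaxed in a solvent: each number there rests on single points at the gas-phase geometries and is set against the gas phase; energies are electronic, at B3LYP-D3(BJ)/def2-SVP, the barrier counted from the complex of the two partners; 0.5 kcal/mol or less counts as about the same. For this step the calculation gives a barrier of 18.7 kcal/mol in the gas phase. In the conductor-like model acetonitrile leaves the barrier unchanged to the tenth of a kcal/mol and toluene leaves it unchanged to the tenth of a kcal/mol: both count as about the same as in the gas phase. In SMD acetonitrile raises the barrier by 0.2 kcal/mol and toluene raises it by 0.7 kcal/mol: the first counts as about the same as in the gas phase. For toluene SMD leaves the barrier 0.7 kcal/mol above the conductor-like model's, the larger of the two gaps between the models. The charges are IAO charges. The labelled atoms are C8, N5 and O3 of the nitrile oxide and C1 and C2 of the quinone ring, and at them C8-C2 and O3-C1 form, C8-N5 goes from a triple to a double bond, and C2-C1 drops to a single bond. The labelled atoms bear 0.20 e less charge, whatever its sign, at the transition state than at the reactant end of the path. Take 100 steps computed alike whose labelled atoms bear over 0.10 e less charge, signs aside, at the transition state: acetonitrile in the conductor-like model lowers the barrier in 30 of them, leaves it about the same in 35 and raises it in 35; this step is among the 35 with about the same barrier; in SMD acetonitrile leaves this step's barrier about the same.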